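As drawn, the dipole `[O-:5][N+:2]#[C:3]Cl` carries a chlorine atom on C3, which is joined to N2, and N2 bears the formally negative O5. Its partner `COC(=O)[C:4]#[C:8]C(F)(F)F` is an alkyne with the methyl ester group on C4 and the trifluoromethyl group on C8. The product `COC(=O)[c:4]1[c:3](Cl)[n:2][o:5][c:8]1C(F)(F)F` is a five-membered ring. C3-C4 forms and O5-C8 forms in the same step, and the chlorine, the ester group and the trifluoromethyl group end up on three neighbouring ring carbons.

The forecaster reasoned that the two groups on the alkyne would make it a good partner for the carbon end of the dipole. It thought that the small chlorinated dipole would stay reactive and that its approach would be unhindered. A ring closure in one pass between electronically matched partners was expected to cost rather little. For the reaction energy, the forecaster argued that two pi bonds would be traded for two sigma bonds in a stabilised heteroaromatic ring, so that a strong release of energy should result.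

For the values themselves, energies are given in electronic energy at ωB97M-V/def2-TZVP//B3LYP-D3(BJ)/def2-SVP in the gas phase, unless something else is named, and a barrier is counted from the separated molecules. The saddle point, whose reacting atoms form a ring of five, lies at a barrier of 7.1 kcal/mol in electronic energy above the separated molecules at ωB97M-V/def2-TZVP//B3LYP-D3(BJ)/def2-SVP in the gas phase. On the height of this step, the blind forecast of 12.0 kcal/mol for the barrier in electronic energy above the separated molecules at ωB97M-V/def2-TZVP//B3LYP-D3(BJ)/def2-SVP in the gas phase lies 4.9 kcal/mol over the calculated value. The product side is reached with a -97.5 kcal/mol reaction energy in electronic energy between the separate, relaxed molecules of the two sides at ωB97M-V/def2-TZVP//B3LYP-D3(BJ)/def2-SVP in the gas phase. The blind forecast of -76.0 kcal/mol for the reaction energy in electronic energy between the separate, relaxed molecules of the two sides at ωB97M-V/def2-TZVP//B3LYP-D3(BJ)/def2-SVP in the gas phase lies 21.5 kcal/mol over the calculated value.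

The same saddle point can be quoted in other kinds of energy. As a first correction, going from electronic energy to electronic energy with zero-point energy at B3LYP-D3(BJ)/def2-SVP in the gas phase moves the barrier, counted from the separated molecules, by 0.6 kcal/mol, which counts as about the same. Going from electronic energy to enthalpy at B3LYP-D3(BJ)/def2-SVP in the gas phase moves the barrier, counted from the separated molecules, by 0.2 kcal/mol, which counts as about the same. The free energy is another matter: going from electronic energy to free energy (harmonic, 1 atm) at B3LYP-D3(BJ)/def2-SVP in the gas phase raises the barrier, counted from the separated molecules, by 15.4 kcal/mol. With the low modes treated differently, going from electronic energy to free energy (low modes after Grimme, 1 atm) at B3LYP-D3(BJ)/def2-SVP in the gas phase raises the barrier, counted from the separated molecules, by 14.2 kcal/mol. The standard state of a free energy for dissolved species is a fixed concentration of one mole per litre for every species, in place of the fixed pressure used for gases. In that state the calculation arrives at a barrier of 20.5 kcal/mol in free energy (harmonic, 1 M) above the separated molecules at ωB97M-V/def2-TZVP//B3LYP-D3(BJ)/def2-SVP in the gas phase.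

There remains the starting point of the count. The two partners form a complex on their way to the saddle point, and from it the optimised path has a barrier of 10.6 kcal/mol in electronic energy above the complex of the two partners at ωB97M-V/def2-TZVP//B3LYP-D3(BJ)/def2-SVP in the gas phase.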